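A: Look first at what sits on the reacting atoms in `[H]/[N:8]=[CH:2]\C[CH:5](C)[CH:6]([CH3:9])O`. C2 is the imine carbon, double-bonded to N8, and N8 carries a single hydrogen. A methylene joins C2 to C5. C5 bears a methyl group and is bonded to C6. C6 carries the hydroxyl group and the methyl carbon C9, and H9 is one of the three hydrogens on C9.

B: And what does the step make of that?

A: The labelled step is `[H]/[N:8]=[CH:2]\C[CH:5](C)[CH:6](O)[CH3:9]>>O[CH:6]=[CH2:9].C[CH:5]1C[CH:2]1[NH2:8]`. Two molecules come out of it: the enol `[CH2:9]=[CH:6]O`, built from C6 and C9 with their groups, and the amine `C[CH:5]1C[CH:2]1[NH2:8]`, which holds a three-membered ring of C2, C5 and the former methylene.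

B: Which bonds have to change?

A: C2-C5 forms and N8-H9 forms. C6-C5 breaks and C9-H9 breaks. C6-C9 rises to a double bond, and C2-N8 drops to a single bond. At the transition state the reacting atoms form a ring of six atoms: H9, N8, C2, C5, C6 and C9.

B: What would one expect from the structures alone?

A: The forecaster reasoned that the barrier would have to pay for breaking C9-H9, for breaking C6-C5 and for building a three-membered ring. The hydroxyl on C6 should give only modest help.

B: And the sequence?

A: The forecaster argued that an enol as the leaving fragment and a good hydrogen acceptor at nitrogen would send the hydrogen ahead. C9-H9 should therefore change ahead of C6-C5.

B: And the shape of the path, and the place of the saddle on it?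

A: From the structures one would expect a path in two stages. The forecaster reasoned that hydrogen transfer would come first and carbon-carbon bond exchange second. The forecaster expected a late transition state, since the new ring would be geometrically demanding.

B: Then let us walk the path. What are the terms?

A: What follows is electronic energy at B3LYP-D3(BJ)/def2-SVP in the gas phase wherever nothing else is named, with each barrier counted from the minimum at the reactant end of the path. By bond order is meant the Wiberg bond order in the IAO basis, by charge the IAO charge.

B: Take the four bonds by their labels: C2-C5 and N8-H9 on the forming side, C6-C5 and C9-H9 on the breaking side. Where do they stand near the start of the stretch?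

A: 2% into the stretch of the path in which the bonds change, the electronic energy at B3LYP-D3(BJ)/def2-SVP in the gas phase stands at 31.4 kcal/mol above the minimum at the reactant end of the path; C2-C5 is 2.31 Å long (bond order 0.04), N8-H9 is 1.98 Å long (0.04), C6-C5 is 1.82 Å long (0.88), C9-H9 is 1.10 Å long (0.91).

B: Further on, what do the two bonds at C5 show, and the two bonds to H9?

A: 50% into that stretch the energy stands at 70.6 kcal/mol; C2-C5 is 2.08 Å long (bond order 0.22), N8-H9 is 1.64 Å long (0.15), C6-C5 is 2.38 Å long (0.55), C9-H9 is 1.13 Å long (0.78). The point at 50% of that stretch is not the path's end: its energy stands 42.1 kcal/mol above the minimum at the product end of the path. The calculation gives a 28.5 kcal/mol reaction energy in electronic energy between the minima at the two ends of the path at B3LYP-D3(BJ)/def2-SVP in the gas phase.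

B: Where on the path does the transition state lie?

A: The transition state comes at 62% of the stretch of the path in which the bonds change. The blind forecast that the transition state would be late does not hold: judged by how far the bond changes have come, the transition state is central.

B: How high does it stand?

A: The climb to it comes out as a 78.2 kcal/mol barrier in electronic energy above the minimum at the reactant end of the path at B3LYP-D3(BJ)/def2-SVP in the gas phase. Beside that stands an 87.8 kcal/mol barrier in electronic energy above the minimum at the reactant end of the path at ωB97M-V/def2-TZVP//B3LYP-D3(BJ)/def2-SVP in the gas phase. The blind forecast of 62.0 kcal/mol for the barrier in electronic energy above the minimum at the reactant end of the path at B3LYP-D3(BJ)/def2-SVP in the gas phase was 16.2 kcal/mol too low.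

B: What of the two bonds to H9 at that saddle?

A: At the transition state, C9-H9 and N8-H9 are about equally far along.

B: Do the bonds change in one sweep or in separate stages?

A: The blind forecast that the path would run in two stages does not hold: along the path the bonds change in one stage.

B: And the sequence of C9-H9 and C6-C5?

A: The forecast that C9-H9 would change before C6-C5 along the path has the numbers leaning against it: midway through the stretch they put C6-C5 ahead, though not by enough on every measure for a firm call.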